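Take nothing on trust and start with what is drawn: `COC(=O)[C:3](C(C)=O)=[N+:4]=[N-:7].C/[CH:6]=[CH:1]\C=O>>COC(=O)[C@:3]1(C(C)=O)[N:4]=[N:7][C@H:1](C=O)[C@@H:6]1C`. C3 carries two groups, the methyl ester group and the acetyl group, and it also carries the nitrogen chain N4 and N7. In the other molecule, C6 bears a methyl group and C1 bears a formyl group. Two bonds must form, C3-C6 and N7-C1. C3-N4 drops to a single bond, and C6-C1 drops to a single bond. The product as drawn has a five-membered ring made of C3, N4, N7, C1 and C6.

The step drawn here, read from left to right, is a 1,3-dipolar cycloaddition of a diazo compound to an alkene.

At the saddle point the reacting atoms form a ring of five atoms. That structure and the minima on both sides were optimised at B3LYP-D3(BJ)/def2-SVP, and every other level here is a single point on those geometries. What has to be known? How high is the saddle point? Does a second level return the same number? What energy separates the two sides at each level? The drawing answers none of these.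

A number needs its convention: unless something else is named, barriers are counted from the separated molecules and given in electronic energy, in the gas phase, at B3LYP-D3(BJ)/def2-SVP. The geometry's own level gives a barrier of 15.9 kcal/mol at B3LYP-D3(BJ)/def2-SVP in the gas phase, in electronic energy, above the separated molecules. Is that number particular to this level? Keeping the basis set, the first single point gives a barrier of 26.7 kcal/mol at B3LYP/def2-SVP//B3LYP-D3(BJ)/def2-SVP in the gas phase, in electronic energy, above the separated molecules. Another basis set on the functional of the geometry's level gives a barrier of 14.6 kcal/mol at B3LYP-D3(BJ)/6-31G(d)//B3LYP-D3(BJ)/def2-SVP in the gas phase, in electronic energy, above the separated molecules. Another functional on the original basis set gives a barrier of 14.8 kcal/mol at PBE0-D3(BJ)/def2-SVP//B3LYP-D3(BJ)/def2-SVP in the gas phase, in electronic energy, above the separated molecules. The last level differs in both functional and basis set, and it gives a barrier of 23.0 kcal/mol at ωB97X-D/def2-TZVP//B3LYP-D3(BJ)/def2-SVP in the gas phase, in electronic energy, above the separated molecules.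

What about the two ends of the path? The geometry's own level has a reaction energy of -14.9 kcal/mol at B3LYP-D3(BJ)/def2-SVP in the gas phase, in electronic energy, between the separate, relaxed molecules of the two sides. The first single point has a reaction energy of -4.1 kcal/mol at B3LYP/def2-SVP//B3LYP-D3(BJ)/def2-SVP in the gas phase, in electronic energy, between the separate, relaxed molecules of the two sides. The second brings a reaction energy of -17.0 kcal/mol at B3LYP-D3(BJ)/6-31G(d)//B3LYP-D3(BJ)/def2-SVP in the gas phase, in electronic energy, between the separate, relaxed molecules of the two sides. The third brings a reaction energy of -22.7 kcal/mol at PBE0-D3(BJ)/def2-SVP//B3LYP-D3(BJ)/def2-SVP in the gas phase, in electronic energy, between the separate, relaxed molecules of the two sides. The last has a reaction energy of -16.4 kcal/mol at ωB97X-D/def2-TZVP//B3LYP-D3(BJ)/def2-SVP in the gas phase, in electronic energy, between the separate, relaxed molecules of the two sides.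

How large is each difference in the barrier, once a reference is fixed? Take the levels in the same sequence. With B3LYP-D3(BJ)/def2-SVP as the reference, B3LYP/def2-SVP//B3LYP-D3(BJ)/def2-SVP gives a barrier, counted from the separated molecules, that is 10.8 kcal/mol higher, in electronic energy in the gas phase. The second single point comes next: with B3LYP-D3(BJ)/def2-SVP as the reference, B3LYP-D3(BJ)/6-31G(d)//B3LYP-D3(BJ)/def2-SVP gives a barrier, counted from the separated molecules, that is 1.3 kcal/mol lower, in electronic energy in the gas phase. For the third, with B3LYP-D3(BJ)/def2-SVP as the reference, PBE0-D3(BJ)/def2-SVP//B3LYP-D3(BJ)/def2-SVP gives a barrier, counted from the separated molecules, that is 1.1 kcal/mol lower, in electronic energy in the gas phase. And for the last, with B3LYP-D3(BJ)/def2-SVP as the reference, ωB97X-D/def2-TZVP//B3LYP-D3(BJ)/def2-SVP gives a barrier, counted from the separated molecules, that is 7.1 kcal/mol higher, in electronic energy in the gas phase.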